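Look first at what stays the same: every bond you draw at the start you draw again at the finish, and the two drawings are alike. In each the step is a rotation around the bond between two aromatic rings, through the flat form. You will meet three molecules here, each with its own pair of rings and its own axis. Coordinates and energies stem from OrbMol v2, a neural network potential.

Take compound P, `CC(S(CC[C@]12CC[C@](c3n[n:8][c:3]([n:6]3[CH3:1])-[c:4]3[c:5](C(F)(F)F)ccc[cH:7]3)(CC1)CC2)(=O)=O)(C)C`. A benzene ring joins a triazole ring through the C3-C4 bond, and the opposite carbon of the triazole carries a bicyclic cage, from which a two-carbon chain runs out to a sulfonyl group and a tertiary butyl group. What flanks the axis? Of the four atoms beside the axis of compound P, N6 bears a methyl group, N8 is bare, C5 bears a trifluoromethyl group and C7 bears a hydrogen.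

Next comes compound Q, `c1c(Cl)c[c:15]([O:12]CC)[c:11](-[c:14]2[c:10](C)c(n[o:13]2)C(N[C@H]2C[C@@H](O)CCC2)=O)[cH:9]1`. Here the C11-C14 bond ties a benzene ring, with a chlorine opposite C11, to an isoxazole ring, and the isoxazole also carries an amide leading to a cyclohexane ring with a hydroxyl group. Next to the axis of compound Q, C10 bears a methyl group, O13 is bare, C15 bears an ether oxygen and C9 bears a hydrogen.

Finally you have compound R, `O=[c:17]1[n:21](-[c:20]2[cH:19]ccc[c:22]2C(F)(F)F)[c:18]([CH3:23])nc2c1nccc2`. Its axis is the N21-C20 bond, which links a benzene ring to the nitrogen of a pyrimidinone ring, and a pyridine ring is fused to that pyrimidinone. Next to the axis of compound R, C18 bears a methyl group, C17 bears a carbonyl oxygen, C22 bears a trifluoromethyl group and C19 bears a hydrogen. The potential was built to copy ωB97M-V with def2-TZVPD.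

Now look at all three drawings together. How do the barriers rank? Walk each molecule through its turn and you will have the answer.

Barriers count from the first minimum, in gas-phase electronic energy. The first figure you meet is a 3.9 kcal/mol barrier for compound Q. A single starting conformer stands behind each barrier. Which atoms meet on the way? Going through the plane brings C15 of compound Q past O13 and C9 past C10. How far does the axis turn? At the outset the twist about C11-C14 of compound Q is about 55°, at the top 0°, at the finish about 55°. On the edge where C15 of compound Q faces O13, the closest contact at the top is O12···O13 at 2.53 Å. Does the finish sit apart from the start? The end minus the start of compound Q comes to 0.2 kcal/mol, and the two count as level.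

Next you face a climb of 11.1 kcal/mol to the saddle point for compound P. At the top N6 of compound P faces C7 and N8 faces C5. At the outset the twist of one ring against the other of compound P is about 85°, at the top 0°, at the finish about 80°. Where N6 of compound P passes C7, the nearest approach is H1···H7 at 2.01 Å. The end of compound P lies at 0.2 kcal/mol against the start, which counts as level.

The last turn confronts you with a 32.4 kcal/mol barrier for compound R. At the top C18 of compound R faces C19 and C17 faces C22. At the outset the twist about N21-C20 of compound R is about 90°, at the top 13°, at the finish about 90°. Where C18 of compound R passes C19, the nearest approach is H23···H19 at 2.20 Å. End minus start of compound R comes to 0.0 kcal/mol, and the two count as level. A single saddle point was found for each molecule, and others may exist.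

Set the three figures side by side. The barriers rise in the order compound Q, compound P, compound R. Before you pin that order on the flanking atoms alone, read the drawings once again, ring by ring. These molecules differ in more than the groups next to the axis.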